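As drawn in `CC(C)[C:9]1=[CH:6][C:5](=O)[C@@H:1]1C#N>>CC(C)/[C:9]([CH:6]=[C:5]=O)=[CH:1]/C#N`, the left-hand structure has a cyano group on C1, an isopropyl group on C9, a carbonyl oxygen on C5 and a hydrogen on C6. As drawn, from left to right, this step is an electrocyclic ring opening of a cyclobutenone to a vinylketene.

The reactant holds a four-membered ring, with its atoms in the sequence C1, C5, C6, C9 and a single bond from C9 back to C1. C1 is the saturated ring carbon: it carries a hydrogen and the cyano group, and it is the stereocentre of the molecule. C5, the carbonyl carbon, is bonded to C1 and to C6. C6 is joined to C9 by the ring double bond, and C9 carries the isopropyl group, so the two substituents stand on adjacent ring atoms, C1 and C9.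

One bond breaks in this step: C5-C1 breaks, and the ring opens. The other three changes concern atoms that are already bonded to each other. C5-C6 rises to a double bond, C9-C1 rises to a double bond, and C6-C9 drops to a single bond. The bonds to the cyano group and to the isopropyl group stand as drawn on both sides of the arrow, and so does the carbon-oxygen double bond at C5.

The product is an open chain that ends in a ketene unit, with C5 doubly bonded to both C6 and the oxygen. The stereocentre at C1 is gone: C1 now bears a hydrogen, the cyano group and a double bond to C9. As drawn, the cyano group stands trans to the isopropyl group across that new double bond.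

Barriers from the minimum at the reactant end of the path, in electronic energy, in the gas phase, on geometries optimised at B3LYP-D3(BJ)/def2-SVP. This step's barrier reads 22.3 kcal/mol at B3LYP-D3(BJ)/def2-SVP and 20.5 kcal/mol at B3LYP-D3(BJ)/def2-TZVP, a move by -1.8 kcal/mol. The 95 steps of its class computed alike show -1.4 kcal/mol in the median for that change, eight of ten between -1.9 kcal/mol and -1.1 kcal/mol: this step lies inside that span. Add the class's median to a barrier at B3LYP-D3(BJ)/def2-SVP: in eight of ten or more of these steps the sum lay within 0.5 kcal/mol of the barrier at B3LYP-D3(BJ)/def2-TZVP; on a next step of the class allow for as much. For this step too the sum came within the allowance: 20.9 kcal/mol, 0.4 kcal/mol from its barrier at B3LYP-D3(BJ)/def2-TZVP; without the median added the miss is 1.8 kcal/mol; this step is one of the 95 steps counted.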